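`O=[C:1]1[CH2:2][C@H:9](c2ccc(Br)cc2)[O:8]1>>O=[C:1]=[O:8].Brc1ccc([CH:9]=[CH2:2])cc1`

`CC(C)(C)[C@@H:9]1[CH2:2][C:1](=O)[O:8]1>>CC(C)(C)[CH:9]=[CH2:2].O=[C:1]=[O:8]`

Taken from left to right as drawn, each of the two reactions is a loss of carbon dioxide from a beta-lactone ([2+2] cycloreversion to an alkene).

The single change between the two structures is the group on C9: a 4-bromophenyl group in the 4-bromophenyl member, a tert-butyl group in the tert-butyl member. The left-hand side of each reaction is one molecule with a four-membered ring. That ring runs through C1, C2, C9 and O8, with a carbonyl oxygen on C1, two hydrogens on C2 and one hydrogen on C9. The right-hand side is two separate molecules: carbon dioxide, made up of C1, O8 and the carbonyl oxygen, and an alkene, made up of C2, C9 and the group. In both reactions, C2-C1 breaks and C9-O8 breaks. C2-C9 rises to a double bond, and O8-C1 rises to a double bond. On each side the changed group is bonded directly to C9, an atom whose bonds change. On the left-hand side C9 is the ring carbon that holds C9-O8 and C2-C9; on the right-hand side C9 is the substituted end of the C2-C9 double bond, in the alkene. Carbon dioxide holds no atom of the group.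

The four numbers rest on the structures optimised at B3LYP-D3(BJ)/def2-SVP, on which the harmonic frequencies are computed at the same level; either member's reaction energy is a difference between the separate, relaxed molecules of the two sides: right-hand side less left-hand side; what is compared throughout is the reaction energy at B3LYP-D3(BJ)/def2-SVP in the gas phase; reaction energies are ranked with their signs, the more negative being the lower, and not ranked at 1.0 kcal/mol or less apart; each free energy is that of ideal gases at 1 atm and 298.15 K; one molecule ends as two in both reactions: translation and rotation are gained at the cost of vibration, a gain of entropy that the free energy counts and the electronic energy does not.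

The 4-bromophenyl member has a reaction energy of -11.7 kcal/mol in electronic energy, the tert-butyl member one of -6.1 kcal/mol, so that the 4-bromophenyl member lies 5.6 kcal/mol lower.

The reaction energies in free energy are -25.1 kcal/mol (the 4-bromophenyl member) and -20.0 kcal/mol (the tert-butyl member), so that the 4-bromophenyl member lies 5.1 kcal/mol lower.

Subtracting the 4-bromophenyl member's reaction energy from the tert-butyl member's gives the energy of a formal exchange: the tert-butyl member's reaction forwards, the 4-bromophenyl member's backwards.

The 4-bromophenyl member's reaction energy shifts by -13.4 kcal/mol between electronic energy and free energy; the tert-butyl member's shifts by -13.9 kcal/mol; the difference was +5.6 kcal/mol and becomes +5.1 kcal/mol: a change of 0.5 kcal/mol.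

Within the class (196 counted pairs from 106 reactions), this change of the kind of energy shifts a reaction energy by 13.7 kcal/mol and the difference within a pair by 0.4 kcal/mol, median sizes; in eight pairs out of ten the difference changes by at most 0.7 kcal/mol; 140 pairs can be ranked in electronic energy, and in free energy the ranking is unchanged in 133, reversed in none and lost, as too close, in 7; this pair is one of the pairs counted for the class.

On a further pair from this class, the difference in electronic energy is kept as the estimate in free energy, with 0.7 kcal/mol either way covering eight cases out of ten; the ranking is kept in 133 of 140 ranked pairs; one reaction energy alone shifts by 13.7 kcal/mol in the median, at least double the 0.4 kcal/mol of a difference; the counts compare one setting with the other and give no verdict on the harmonic treatment.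

This pair's own difference changes by 0.5 kcal/mol between the two settings, within the rule's 0.7 kcal/mol; the ranking is the same both times: the 4-bromophenyl member lies lower in electronic energy and in free energy.

How often such an estimate holds was counted on some computed cases of the class; for further cases it may hold less often.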